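`CC[C:8]#[N+:9][N-:7]C.C[C:1]#[CH:3]>>CC[c:8]1[n:9][n:7](C)[cH:3][c:1]1C`

`C[N-:7][N+:9]#[C:8]C(F)(F)F.C[C:1]#[CH:3]>>C[n:7]1[n:9][c:8](C(F)(F)F)[c:1](C)[cH:3]1`

Each of the two reactions drawn here, read from left to right, is a 1,3-dipolar cycloaddition of a nitrile imine to an alkyne.

Both members start from the same alkyne, propyne, and build the same kind of ring. Propyne has a methyl group on C1 and a hydrogen on the end carbon C3, with a triple bond between them. The other partner in each is a nitrile imine, a three-atom chain running C8, N9, N7. It is drawn with a triple bond C8-N9, a positive charge on N9 and a negative charge on N7, which carries a methyl group. Two new bonds form in each reaction: C8-C1 at one end of the chain and N7-C3 at the other. Nothing is drawn as breaking. The five atoms close into a ring, and C8-N9 and C1-C3 stand as ring bonds in the product. The one group changed sits on C8, an atom that gains a bond: the ethyl member has an ethyl group there, joined through its methylene carbon, and the trifluoromethyl member has a trifluoromethyl group, joined through the carbon that carries three fluorines. The products are pyrazoles, with methyl groups on N7 and C1, a hydrogen on C3, and the member's own group on C8.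

The geometries come from B3LYP-D3(BJ)/def2-SVP for both levels; at 1.0 kcal/mol or less a gap counts as too close to call; both members' barriers are counted from the separated molecules; electronic energy and the gas phase hold for every barrier here.

The ethyl member comes to a barrier of 6.2 kcal/mol at B3LYP-D3(BJ)/def2-SVP, the trifluoromethyl member to one of 5.0 kcal/mol, a gap of 1.2 kcal/mol with the trifluoromethyl member as the lower.

For the ethyl member the barrier at B3LYP-D3(BJ)/def2-TZVP is 8.5 kcal/mol, for the trifluoromethyl member it is 8.4 kcal/mol; the gap, 0.1 kcal/mol, is too close to call.

Going from B3LYP-D3(BJ)/def2-SVP to B3LYP-D3(BJ)/def2-TZVP, the barrier of the ethyl member moves by +2.3 kcal/mol, that of the trifluoromethyl member by +3.4 kcal/mol; the trifluoromethyl member's barrier less the ethyl member's makes a gap of -1.2 kcal/mol before the change and of -0.1 kcal/mol after, a move of 1.1 kcal/mol.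

Over 35 counted pairs, made of 56 reactions of this class, by size, the median move is 2.4 kcal/mol for a barrier and 0.3 kcal/mol for a gap, and eight gaps of ten move by 0.7 kcal/mol or less; counted over the 20 pairs whose gap is called at B3LYP-D3(BJ)/def2-SVP: the same order at B3LYP-D3(BJ)/def2-TZVP in 16, the other order in none, too close to call in 4; the count holds this pair too.

Should a further pair of this class come up, the estimate of the gap at B3LYP-D3(BJ)/def2-TZVP is the gap at B3LYP-D3(BJ)/def2-SVP, to within 0.7 kcal/mol in eight cases of ten; a barrier by itself moves by 2.4 kcal/mol in the median, at least twice as far as a gap (0.3 kcal/mol); the 0.7 kcal/mol comes from the spread of the gaps' moves and holds nothing of the error of either level.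

For this pair the gap's move is 1.1 kcal/mol: beyond the 0.7 kcal/mol of eight in ten; the order of the two is called at B3LYP-D3(BJ)/def2-SVP and too close to call at B3LYP-D3(BJ)/def2-TZVP.

How often such an estimate holds was counted on some computed cases of the class; for further cases it may hold less often.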